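Student: How far could somebody get on this fragmentation from the drawn structures alone, and how far off would each guess be?

Tutor: Let us begin with the forecaster's first thought on seeing the structures. The forecaster pictured a hydrogen handed over inside a small ring of reacting atoms. It reasoned that the nitrogen groups on the carbinol carbon would share out the positive character that this carbon should take on. The forecaster argued that this help would favour the product side and should bring the barrier down. Against that, the forecaster thought that the two methyl groups on the receiving carbon would do little for the partial negative character expected there. It reasoned that squeezing a hydrogen between carbon and oxygen at an acute angle would cost energy as well. For the hydrogen, the forecaster expected a place between its two partners and somewhat closer to oxygen. As to the look of the transition state, the forecaster weighed a pull toward the reactant side against the reorganisation it thought the small ring would demand, and it guessed a central transition state.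

Now the structures themselves. The reactant is `C[CH:6](C)[C:7](N)(N(N)N)[OH:2]`. In it C7 bears the hydroxyl group, O2 with H2, an amino group, a nitrogen that carries two further amino groups, and the isopropyl carbon C6. The products are `C[CH2:6]C` and `NN(N)[C:7](N)=[O:2]`. Set side by side, the drawings say what must change. C6-H2 forms. H2-O2 breaks, and C6-C7 breaks. C7-O2 rises to a double bond. The reacting atoms C6, C7, O2 and H2 make a ring of four atoms at the transition state.

The RGD1 data set gives the saddle point and the energies: electronic energies at B3LYP-D3/TZVP in the gas phase, each side as the set optimised it, each molecule on its own. Ours, on the set's geometries, are the bond orders (Wiberg, IAO basis) and the IAO charges, at B3LYP-D3(BJ)/def2-SVP. The set assigned the saddle point to this reaction with a trained classifier, and it reports no path followed from it at a DFT level.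

Take the geometry of that ring one bond at a time. The new bond to carbon comes out as C6-H2 at 1.78 Å at the transition state. On this distance, the forecast of 1.50 Å for C6-H2 came out 0.28 Å too short. The hydroxyl bond appears as H2-O2 at 1.05 Å. The forecast of 1.22 Å for H2-O2 came out 0.17 Å too long. The carbon-carbon bond of the ring stands as C6-C7 at 2.55 Å.

Lengths are one measure, and bond orders are the other. The optimised saddle point has C6-H2 with a bond order of 0.20 and H2-O2 with a bond order of 0.59. Beside them stand C6-C7 with a bond order of 0.19 and C7-O2 with a bond order of 1.10. Each of these can be set against the same bond's values in reactant and products, which gives a share of change. For the two bonds to hydrogen, C6-H2 has made 20% of its change in bond order at the transition state, and H2-O2 has made 29% of its change in bond order. For the bond between the two carbons, C6-C7 has made 80% of its change in bond order. Two comparisons can be made at this one picture: at the transition state, C6-C7 is further along than C6-H2, and at the transition state, C6-C7 is further along than H2-O2. Over all three, on average the three forming and breaking bonds stand at 43% of their change in bond order at the transition state. Regarding where the saddle point stands between the two sides, the blind forecast that the transition state would be central holds: the transition state is central.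

That leaves the energies. For the step as drawn, the data set has a reaction energy that comes to -23.4 kcal/mol. The way back has a reverse barrier of 77.5 kcal/mol above the separate products. In the forward direction the calculation gives a barrier above the reactant that comes to 54.1 kcal/mol. Here the blind forecast of 52.0 kcal/mol for the barrier came out 2.1 kcal/mol too low.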